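I read the drawing: `N#CC1=C(O)[C@H](N(C1=O)[CH2:1][c:7]1ccc(F)cc1)CC(C)C.O=C1c2c(cccc2)C([N:2]1[O:5])=O>>Fc1cc[c:7](cc1)[CH:1]N1C(=O)C(C#N)=C(O)[C@H]1CC(C)C.O=C1[N:2](C(c2c1cccc2)=O)[OH:5]`. C1 is a methylene carbon. H1 is one of its two hydrogens. C1 carries the ring nitrogen on one side and C7 of the fluorophenyl ring on the other. That nitrogen sits in a five-membered ring and bears a carbonyl group. The fluorine stands para to C7. O5 sits on N2 and carries the unpaired electron. N2 lies between two carbonyl groups, in a ring fused to a benzene ring. In the products C1 bears the unpaired electron and O5 bears the former H1. So C1-H1 breaks and H1-O5 forms.

This is a hydrogen atom transfer to the phthalimide N-oxyl radical.

The forecaster was shown the structures, the changing bonds, the method and what was asked, and no number. The forecaster reasoned that the radical at C1 would draw on the ring through C7 and on the nitrogen lone pair. It argued that the ring carbonyl would weaken that donation. It expected the polar match with the oxyl to be only moderate. The forecaster judged that the new oxygen-hydrogen bond would be comparable to the carbon-hydrogen bond or slightly stronger. That should leave the step close to thermoneutral or mildly exothermic. The forecaster reasoned that reorganising the two centres and planarising C1 would cost electronic energy. It expected the zero-point loss and the stiffer soft modes to offset each other. The transition state should be nearly symmetric, with H1 roughly between C1 and O5. It expected C1-H1 to be stretched only moderately. The forecaster reasoned that oxygen's smaller radius would make H1-O5 the shorter distance.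

Now I look at the geometry. For reference, the calculation gives a C1-H1 separation of 1.09 Å at the reactant end of the path and H1-O5 measuring 0.98 Å at the product end. The saddle point shows lengths of 1.27 Å for H1-O5 and 1.29 Å for C1-H1. The forecast of 1.23 Å for H1-O5 lay 0.04 Å too short. On the carbon side, the guess of 1.29 Å for C1-H1 turned out right to the printed digit.

The neighbouring bonds come next. I read C1-C7 measuring 1.51 Å at the path's reactant end, C1-C7 measuring 1.48 Å in the transition state and C1-C7 measuring 1.42 Å at the path's end. Over on the other partner I find N2-O5 measuring 1.25 Å at the path's start, N2-O5 measuring 1.32 Å in the transition structure and N2-O5 measuring 1.36 Å at the path's product end.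

For the height I need the convention: gas-phase free energy (1 atm, 298 K, Grimme's treatment of low modes) is meant, counted from the complex of the two partners. The origin of energies and structures is a neural network potential, OrbMol v2. The potential was fitted to ωB97M-V/def2-TZVPD. A small network taught on like steps at the potential's target DFT level adjusted the electronic energies and left the geometries unchanged.

I commit to the climb. This step carries a barrier that comes to 21.4 kcal/mol. The blind forecast of 12.5 kcal/mol for the barrier was 8.9 kcal/mol too low. The barrier counts from a single conformer and arrangement of the partners, and a lower one is not ruled out.

One question remains, the products. They come with a 2.4 kcal/mol reaction energy from start to end of the path, with the products still together as one complex. Not drawn is a hydrogen bond at the end, from the former H1 to a carbonyl oxygen (three bonds from C1). The thermal terms come from the potential without the correction.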